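`C/[CH:3]=[N:5]\[C:2](O)(O)[NH:8]C`

The bonds of this step change in a ring of four atoms at the saddle point, C3, N5, C2 and N8, and the reaction as drawn is `C/[CH:3]=[N:5]\[C:2](O)(O)[NH:8]C>>C[CH:3]([N:5]=[C:2](O)O)[NH:8]C`. The class of this step gathers steps that start from one molecule, drawn from a public data set and recomputed at one level, in each of which, as here, a carbon-nitrogen bond forms, a carbon-nitrogen bond breaks, a carbon-nitrogen single bond becomes a double bond and a carbon-nitrogen double bond becomes a single bond. The class takes in which changing bonds share an atom and leaves out all else in a structure; in size the members go up to 10 non-hydrogen atoms. Reactant and product are uncharged, open-chain isomers, and neither structure as drawn contains a ring. In the reactant, C3 bears a methyl group and a hydrogen and is doubly bonded to N5, and N5 is singly bonded to C2. C2 is a saturated carbon: besides N5, it carries two hydroxyl groups and N8. N8 bears a methyl group and a hydrogen, which makes it the nitrogen of a methylamino group on C2. In the step, the new bond N8-C3 forms and C2-N8 breaks. C3-N5 drops to a single bond, and C2-N5 rises to a double bond. The methylamino group stands on C3 in the product, where C3 now bears a methyl group, a hydrogen and two nitrogens, and C2 carries its two hydroxyl groups and the double bond to N5. Measured from the minimum at the reactant end of the path, the two barriers share one level, B3LYP-D3(BJ)/def2-SVP in the gas phase, which also gave geometries and harmonic frequencies; in this class one molecule passes through the saddle point. To the electronic barrier is added the change in zero-point energy, the energy that a molecule's vibrations keep even at absolute zero. This step's barrier: 46.5 kcal/mol in electronic energy, 45.4 kcal/mol with zero-point energy; the correction is -1.1 kcal/mol. In the 99 steps counted for this class the median correction is -1.6 kcal/mol, four in five from -2.5 kcal/mol to -0.8 kcal/mol; this step's correction lies inside that range. On a further step of the class take 1.6 kcal/mol off the electronic barrier and keep a margin of 0.9 kcal/mol: that held in at least four of five counted steps. Here: 44.9 kcal/mol with the median correction, 45.4 kcal/mol by the calculation: 0.5 kcal/mol apart, inside the margin.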